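The forecaster could see the structures of the reactants and the product, with the changing bonds marked, and it could see no number from any calculation. The step as drawn is `CC(Cc1ccc([C@@H](C)C(=O)N2CCC(CC2)C(N[c:4]2c(cc(OC)[cH:1][cH:7]2)[N+]([O-])=O)=O)cc1)C.[CH3:8]>>[C:4]1(NC(=O)C2CCN(C(=O)[C@@H](c3ccc(CC(C)C)cc3)C)CC2)C([N+]([O-])=O)=CC(OC)=[CH:1][C@H:7]1[CH3:8]`.

The substrate has a benzene ring with three substituents: a methoxy group, a nitro group and an amide nitrogen. The amide nitrogen sits on C4. Its carbonyl joins a six-membered nitrogen ring, and that nitrogen carries a second amide. C7 is a ring carbon with one hydrogen, bonded to C4 and to C1. The methyl radical brings C8. In the product C7 carries the new methyl group beside its hydrogen, and the drawing puts the unpaired electron on C4. C7-C8 forms, while C7-C4 and C1-C7 each drop to a single bond.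

The change drawn is an attack of a small carbon radical on a ring carbon of a six-membered aromatic ring.

The forecaster reasoned that the new bond would pay for disturbing the ring. It reasoned that the amide nitrogen would help carry the unpaired electron, and that the nitro group would make the ring a somewhat better target for the methyl radical. The forecaster expected an electronic barrier a little below that of plain benzene. It reasoned that joining two species would cost translational and rotational entropy, and that the new vibrational modes would add zero-point energy on top. The forecaster concluded that the step would release energy through an early transition state, so the forming C7-C8 bond should be long there.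

Now for the calculation. Barriers start from the separate molecules, as gas-phase free energy (298 K and 1 atm, Grimme's treatment of low modes). The neural network potential OrbMol v2 yielded both energies and geometries.

How high is the climb? The computation returns a barrier that comes to 17.9 kcal/mol. The blind forecast of 16.5 kcal/mol for the barrier came out 1.4 kcal/mol too low. The path started from a single starting conformer.

The step also carries a reaction energy that comes to -4.3 kcal/mol between the isolated, relaxed molecules of the two sides.

The two ring bonds at the attacked carbon come next. They appear as C7-C4 at 1.41 Å at the reactant end of the path and C1-C7 at 1.37 Å in the path's first minimum. The same pair then stands as C7-C4 at 1.43 Å in the transition structure and C1-C7 at 1.40 Å in the transition state. Finally the pair reads as C7-C4 at 1.51 Å at the path's end and C1-C7 at 1.49 Å at the path's end.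

That leaves the new bond to the methyl carbon. The calculation finds a C7-C8 distance of 1.55 Å at the end of the path. Set beside it stands C7-C8 at 2.20 Å at the transition state. The forecast of 2.30 Å for C7-C8 proved 0.10 Å too long. The potential mimics ωB97M-V/def2-TZVPD. The energy of the separated reactants was raised by four tenths of a kcal/mol, to agree with DFT on like steps.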